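Which groups sit on the reacting atoms of `O=[N+]([O-])c1ccc([N:9]=[N+:6]=[N-:1])cc1.C[C:2]#[C:5]C(F)F>>C[c:2]1[n:9](-c2ccc([N+](=O)[O-])cc2)[n:6][n:1][c:5]1C(F)F`? The azide `[N-:1]=[N+:6]=[N:9]c1ccc([N+](=O)[O-])cc1` holds a chain of three nitrogens, N9, N6 and N1. N9 carries a benzene ring, and that ring has a nitro group at the position opposite N9. N6 is the middle atom of the chain and bears a formal positive charge. N1 is the end atom, with a formal negative charge and no substituent. The alkyne `C[C:2]#[C:5]C(F)F` has its triple bond between C2 and C5. C2 carries a methyl group and C5 a difluoromethyl group, so the two ends of the triple bond can be told apart.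

The step drawn here, read from left to right, is a 1,3-dipolar cycloaddition of an azide to an alkyne.

Which bonds does the drawing ask for? Two bonds form, N9-C2 and N1-C5. In the product, N9, N6, N1, C5 and C2 make up a five-membered ring. C2, with its methyl group, is bonded to N9, which keeps the nitrophenyl ring. C5, with its difluoromethyl group, is bonded to N1.

Where do the geometries come from? The saddle point and the minima on both sides were optimised at B3LYP-D3(BJ)/def2-SVP. At the saddle point the reacting atoms form a ring of five atoms. Every other level here is a single point on those geometries. Two questions stay open: how high is the barrier at the geometry's own level, and what do the other levels give?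

Unless the sentence names something else, read every energy as electronic energy at B3LYP-D3(BJ)/def2-SVP in the gas phase and every barrier as measured from the complex of the two partners. For the climb to the saddle point, the calculation gives a barrier of 22.1 kcal/mol at B3LYP-D3(BJ)/def2-SVP in the gas phase, in electronic energy, above the complex of the two partners. The step as a whole comes with a reaction energy of -62.7 kcal/mol at B3LYP-D3(BJ)/def2-SVP in the gas phase, in electronic energy, between the minima at the two ends of the path.

What does a single point at PBE0-D3(BJ)/def2-TZVP give? The saddle point now stands at a barrier of 21.9 kcal/mol at PBE0-D3(BJ)/def2-TZVP//B3LYP-D3(BJ)/def2-SVP in the gas phase, in electronic energy, above the complex of the two partners. For the step as a whole, the single points yield a reaction energy of -68.3 kcal/mol at PBE0-D3(BJ)/def2-TZVP//B3LYP-D3(BJ)/def2-SVP in the gas phase, in electronic energy, between the minima at the two ends of the path. How large is the shift in the barrier? With B3LYP-D3(BJ)/def2-SVP as the reference, PBE0-D3(BJ)/def2-TZVP//B3LYP-D3(BJ)/def2-SVP moves the barrier, counted from the complex of the two partners, by no more than 0.2 kcal/mol, in electronic energy in the gas phase: the two values count as about the same.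

What does a single point at ωB97X-D/6-311+G(d,p) give? Here the saddle point stands at a barrier of 25.9 kcal/mol at ωB97X-D/6-311+G(d,p)//B3LYP-D3(BJ)/def2-SVP in the gas phase, in electronic energy, above the complex of the two partners. The step as a whole comes with a reaction energy of -66.6 kcal/mol at ωB97X-D/6-311+G(d,p)//B3LYP-D3(BJ)/def2-SVP in the gas phase, in electronic energy, between the minima at the two ends of the path. And the shift in the barrier? With B3LYP-D3(BJ)/def2-SVP as the reference, ωB97X-D/6-311+G(d,p)//B3LYP-D3(BJ)/def2-SVP gives a barrier, counted from the complex of the two partners, that is 3.8 kcal/mol higher, in electronic energy in the gas phase.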